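How far apart do the two computed barriers of the step `O[C:9](O)=[O:3].C1[CH2:7][CH:6]1[OH:1]>>O[C:9](O)([OH:3])[CH2:7]C[CH:6]=[O:1]` lie, and how much is to be allowed for on a next step of its class? In `[O:3]=[C:9](O)O`, carbonic acid, C9 carries two hydroxyl groups beside its double bond to O3; in `[OH:1][CH:6]1C[CH2:7]1`, cyclopropanol, C6 carries the hydroxyl group O1-H1 and belongs to a three-membered carbon ring, with C7 as its neighbour. The steps of one class all share one pattern of changing bonds between the same elements; in this step a carbon-carbon bond forms, a hydrogen-oxygen bond forms, a carbon-carbon bond breaks, a hydrogen-oxygen bond breaks, a carbon-oxygen single bond becomes a double bond and a carbon-oxygen double bond becomes a single bond; the members are steps that start from two molecules, taken from a public data set and computed anew. The class takes in which changing bonds share an atom and leaves out all else in a structure; in size the members go up to 10 non-hydrogen atoms. C7 is a ring methylene with two hydrogens, and C6 bears one hydrogen besides O1; the third ring carbon, a further methylene, is bonded to both. The ring opens at C6-C7, which breaks, and C7 is taken up by C9 in the new bond C9-C7. O1-H1 breaks, and its hydrogen passes to O3 in the new bond O3-H1. In the same step C6-O1 rises to a double bond and C9-O3 drops to a single bond. At the saddle point the reacting atoms C9, C7, C6, O1, H1 and O3 form a ring of six atoms. The product `[O:1]=[CH:6]C[CH2:7][C:9](O)(O)[OH:3]` is an open chain of four carbons: C9 now bears three hydroxyl groups and C7, and C6 is the carbon of an aldehyde group. Electronic energies in the gas phase, barriers from the separated molecules; both levels on geometries from B3LYP-D3(BJ)/def2-SVP. Between B3LYP/def2-SVP and B3LYP-D3(BJ)/def2-SVP this step's barrier moves by -5.4 kcal/mol: from 41.8 kcal/mol to 36.4 kcal/mol. Its class, 119 steps computed alike, has a median of -6.4 kcal/mol for that change, with eight of ten from -8.1 kcal/mol to -5.0 kcal/mol: this step lies inside that span. In eight of ten or more of these steps the class's median, added to the barrier at B3LYP/def2-SVP, gave the barrier at B3LYP-D3(BJ)/def2-SVP to within 1.7 kcal/mol: on a next step of the class computed alike allow for that much. Left as it stands, this step's 41.8 kcal/mol at B3LYP/def2-SVP lies 5.4 kcal/mol from its barrier at B3LYP-D3(BJ)/def2-SVP; adding the median gives 35.4 kcal/mol and leaves 1.0 kcal/mol: within the allowance. This step is one of the 119 steps counted.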